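`C1C[C@H:7]2[N:1]=[N:4][C@@H:8]1[CH:2]=[N:6]2>>C1C[CH:7]=[N:6][CH:2]=[CH:8]1.[N:4]#[N:1]`

`c1ccc(C[C@@H]2C[C@@H:8]3[CH:2]=[N:6][C@H:7]2[N:1]=[N:4]3)cc1>>c1ccc(C[C@@H]2C[CH:8]=[CH:2][N:6]=[CH:7]2)cc1.[N:4]#[N:1]`

Each of the two reactions drawn here, read from left to right, is a retro-Diels-Alder loss of dinitrogen from the bridged adduct of an azine and an alkene or allene.

One group separates the two structures: the hydrogen member has a hydrogen atom on a carbon of the saturated bridge, and the benzyl member has a benzyl group on that carbon. Each reactant is a bridged bicycle whose bridgehead carbons are C7 and C8. Three bridges of two atoms run between them. One is N1 and N4, joined by a double bond, with N1 on C7 and N4 on C8. One is C2 and N6, also joined by a double bond, with C2 on C8 and N6 on C7. The third is a saturated pair of carbons. Any two bridges make up a six-membered ring.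

In both members C8-N4 and N1-C7 break, and no new link arises between atoms that were apart. N4-N1 rises to the triple bond of dinitrogen, which leaves as one product. C8-C2 rises to a double bond, C7-N6 rises to a double bond, and N6-C2 drops to a single bond. The other product is a six-membered ring of five carbons and N6, holding the saturated pair between C7 and C8. The changed group stands on the bridge carbon bonded to C7: next to an atom that loses a bond, on an atom that itself keeps all its bonds. The neighbouring methylene carbon, bonded to C8, is the same in both members, and the benzyl group stays on its carbon in the ring of the product.

At 1.0 kcal/mol or less a gap counts as too close to call; the barriers are given in electronic energy, all of them at B3LYP-D3(BJ)/def2-SVP; a barrier means, for both members, the height above the reactant at its lowest located minimum; no structure is optimised anew in the solvent model: the geometries are the gas-phase ones.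

The hydrogen member comes to a barrier of 7.7 kcal/mol in the gas phase, the benzyl member to one of 9.3 kcal/mol: the two lie 1.6 kcal/mol apart, and the hydrogen member has the lower barrier.

In a conductor-like polarizable continuum model of toluene one finds a barrier of 8.8 kcal/mol for the hydrogen member and of 10.2 kcal/mol for the benzyl member; the gap is 1.4 kcal/mol, and the lower barrier is the hydrogen member's.

Set against the gas phase, the conductor-like model of toluene moves the hydrogen member's barrier by +1.1 kcal/mol and the benzyl member's by +0.9 kcal/mol; the gap, the benzyl member's barrier less the hydrogen member's, goes from +1.6 kcal/mol to +1.4 kcal/mol: a move of 0.2 kcal/mol.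

For the 416 pairs counted in this class, which 385 reactions make up, a barrier's move has a median size of 1.0 kcal/mol, a gap's move one of 0.1 kcal/mol, and eight of ten gaps move by no more than 0.2 kcal/mol; where the gap is called in the gas phase, in 71 pairs, the order holds in the conductor-like model of toluene in 58, turns in none and is too close to call in 13; this pair is among those counted.

If a further pair of this class is in question, what the gap is in the gas phase serves as the estimate in the conductor-like model of toluene, and eight of ten stay within 0.2 kcal/mol of that; a single barrier is another matter: its median move, 1.0 kcal/mol, is at least twice the gap's, 0.1 kcal/mol; the 0.2 kcal/mol comes from the spread of the gaps' moves and says nothing of the error of the continuum model.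

Worked on this pair: a move of 0.2 kcal/mol, within the allowance of 0.2 kcal/mol; the hydrogen member has the lower barrier in the gas phase and in the conductor-like model of toluene alike: the order holds.

How often such an estimate holds was counted on some computed cases of the class; for further cases it may hold less often.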